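Question: for the step `N=[C:8]=[CH2:1].[H]/N=C(\C)[CH:3](C)[NH2:5]>>[H]/N=[CH:8]/[CH3:1].[H]/N=C(C)/[C:3](C)=[N:5]\[H]`, say which bonds change, describe the transition state and give the energies.

How far has each of the two hydrogen transfers come at the saddle point, and what does the double transfer cost?

The reactants are `N=[C:8]=[CH2:1]` and `[H]/N=C(\C)[CH:3](C)[NH2:5]`. In the second of these, C3 carries H3, a methyl group, the amino nitrogen N5 and the carbon of an imine group; N5 carries H5. In the other reactant, C8 stands between the methylene carbon C1 and a nitrogen atom, with a double bond drawn to each. The products are `[H]/N=[CH:8]/[CH3:1]` and `[H]/N=C(C)/[C:3](C)=[N:5]\[H]`. Setting the two sides next to each other gives the list of changes. C8-H3 forms and C1-H5 forms. C3-H3 breaks and N5-H5 breaks. C3-N5 rises to a double bond, and C1-C8 drops to a single bond. Two hydrogens thus change partner: H3 from carbon to carbon, H5 from nitrogen to carbon. At the transition state the reacting atoms C1, C8, H3, C3, N5 and H5 form a ring of six atoms.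

The RGD1 data set reports no path followed from this saddle point at a DFT level; it assigned the saddle point to this reaction with a trained classifier. The saddle point and the energies are the set's: electronic energies at B3LYP-D3/TZVP in the gas phase, each side as the set optimised it, each molecule on its own. Ours, at B3LYP-D3(BJ)/def2-SVP on the set's geometries, are the bond orders (Wiberg, IAO basis) and the IAO charges.

What are the four distances to hydrogen in that ring? The optimised saddle point has 1.48 Å for C8-H3 and 1.33 Å for C1-H5 and 1.24 Å for C3-H3 and 1.39 Å for N5-H5 at the transition state. How do the bond orders divide each hydrogen between its two partners? For H3 the analysis gives C3-H3 with a bond order of 0.58 and C8-H3 with a bond order of 0.33. For H5 it gives N5-H5 with a bond order of 0.40 and C1-H5 with a bond order of 0.52. As shares of the whole change, C1-H5 has made 55% of its change in bond order, and C3-H3 has made 37% of its change in bond order. On these two bonds: at the transition state, C1-H5 is further along than C3-H3. Where does the saddle point stand between the two sides? Over all four, the four forming and breaking bonds have made 46% of their change in bond order on average at the transition state, and the transition state is central.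

How high is the barrier? The calculation finds a barrier of 42.3 kcal/mol above the separate reactants. How do the two sides compare in energy? Reactants and products differ by a reaction energy that comes to -11.9 kcal/mol. The back reaction, in which the two hydrogens return to C3 and N5, faces a reverse barrier of 54.3 kcal/mol above the separate products.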